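Let us put both reactions on the board. We draw the methyl member as `C/[N+:7]([CH2-:2])=[CH:8]\C.C[C:5]#[C:1]CO>>C[N:7]1[CH2:2][C:1](CO)=[C:5](C)[C@H:8]1C`. Beside it we draw the vinyl member, `C=C/[CH:8]=[N+:7](\C)[CH2-:2].C[C:5]#[C:1]CO>>C=C[C@H:8]1[N:7](C)[CH2:2][C:1](CO)=[C:5]1C`. In both, N7 joins C2 and C8, and the alkyne brings C1, which bears the hydroxymethyl group, and C5, which bears a methyl group. C8-C5 and C2-C1 are the two bonds that form. C8-N7 drops to a single bond, and C5-C1 is drawn triple on the left and double on the right. The one thing we have changed is the group on C8: a methyl group in one reaction, a vinyl group in the other. That group sits directly on an atom that gains a bond.

From the structures the forecaster reasoned that the methyl group would do nothing special to the frontier orbitals. It reasoned that the vinyl group would conjugate with the dipole and strengthen both orbital interactions with the alkyne. The forecaster judged that this gain at the transition state would outweigh the price of conjugation in the starting dipole. The forecaster expected the vinyl member to have the lower barrier, and it guessed a size for the gap as well.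

Unless something else is named, an energy here is an electronic energy at ωB97M-V/def2-TZVP on geometries from B3LYP-D3(BJ)/def2-SVP in the gas phase and a barrier is counted from the separated molecules. On the direction of the effect, the blind forecast that the vinyl member would have the lower barrier does not hold: the barrier in electronic energy above the separated molecules at ωB97M-V/def2-TZVP//B3LYP-D3(BJ)/def2-SVP in the gas phase for the vinyl member, 0.4 kcal/mol, is higher than that for the methyl member, -1.8 kcal/mol. The blind forecast of 2.0 kcal/mol for the gap by which the vinyl member would lie below the other, both barriers taken in electronic energy above the separated molecules at ωB97M-V/def2-TZVP//B3LYP-D3(BJ)/def2-SVP in the gas phase, came out 4.2 kcal/mol too large.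

Setting the two members side by side, the barrier in electronic energy above the separated molecules at ωB97M-V/def2-TZVP//B3LYP-D3(BJ)/def2-SVP in the gas phase of the methyl member lies 2.2 kcal/mol below that of the vinyl member. The barrier in electronic energy above the separated molecules at B3LYP-D3(BJ)/def2-SVP in the gas phase for the vinyl member, -1.8 kcal/mol, is higher than that for the methyl member, -3.8 kcal/mol.

Now let us look at each transition state in turn, one bond at a time. Bond orders are Wiberg bond orders in the IAO basis and charges are IAO charges, at B3LYP-D3(BJ)/def2-SVP. The transition state is early in both members. We stay with the group on C8, and the bond we ask about there is C8-C5. On that bond and on the alkyne carbons, the two members are about the same in the share of its change in bond order that C8-C5 has made, the charge on C5 and the charge on C1, all at the transition state.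

Then we go to the other end of the reacting atoms, to C2-C1. For this bond, the share of its change in bond order that C2-C1 has made at the transition state of the methyl member, 16%, is smaller than that at the transition state of the vinyl member, 24%. Within the methyl member, C2-C1 and C8-C5 are about equally far along at the transition state of the methyl member.

Where does the step end? We write the two rings on the board, `CC1=C(CO)CN(C)[C@@H]1C` and `C=C[C@@H]1C(C)=C(CO)CN1C`. The reaction energy in electronic energy between the separate, relaxed molecules of the two sides at ωB97M-V/def2-TZVP//B3LYP-D3(BJ)/def2-SVP in the gas phase for the methyl member, -91.6 kcal/mol, is lower than that for the vinyl member, -83.4 kcal/mol.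

Now we come back to the atom at the end of the new bond, C2. The charge on C2 at the transition state of the vinyl member, -0.27 e, is more positive than that at the transition state of the methyl member, -0.33 e. Does the charge on C2 go along with the barrier here?

In this pair the lower barrier in electronic energy above the separated molecules at ωB97M-V/def2-TZVP//B3LYP-D3(BJ)/def2-SVP in the gas phase goes with the more negative charge on C2 at the transition state.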